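Which bonds have to be made and broken in `[CH:5]#[N+:3][CH2-:6].C[C:9]#[C:4]c1ccccn1>>C[C:9]1=[C:4](c2ccccn2)[CH:5]=[N:3][CH2:6]1`, and how much does the barrier of this step depend on the calculation behind it?

As drawn, from left to right, this step is a 1,3-dipolar cycloaddition of a nitrile ylide to an alkyne.

Let us take it bond by bond. Two bonds form, C5-C4 and C6-C9, and none is drawn as breaking outright. C5-N3 drops to a double bond, and C4-C9 drops to a double bond. The ylide `[CH:5]#[N+:3][CH2-:6]` is a chain of three heavy atoms: C5 carries one hydrogen and a triple bond to N3, N3 carries the formal positive charge, and C6 is a methylene end with the formal negative charge. The alkyne `C[C:9]#[C:4]c1ccccn1` has its triple bond between C4 and C9. C9 carries a methyl group; C4 carries a pyridine ring, joined through the ring carbon next to the ring nitrogen. New in the product `C[C:9]1=[C:4](c2ccccn2)[CH:5]=[N:3][CH2:6]1` is a five-membered ring, and the formal charges are gone. In that ring, C4 bears the pyridine ring and C5, while C9 bears the methyl group and C6.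

Geometries from B3LYP-D3(BJ)/def2-SVP; on them electronic energies in the gas phase, barriers from the separated molecules. At M06-2X/def2-TZVP this step's barrier is 10.7 kcal/mol, at ωB97M-V/def2-TZVP 10.4 kcal/mol: a move by -0.3 kcal/mol. That move has a median of -0.4 kcal/mol in its class (143 steps computed alike) and runs from -0.7 kcal/mol to 0.0 kcal/mol in eight of ten: this step lies inside that span. The class's median move is small, -0.4 kcal/mol, so it is the allowance that counts; take the barrier at M06-2X/def2-TZVP of a next step computed alike and add the median of its class; the barrier at ωB97M-V/def2-TZVP should lie within 0.4 kcal/mol of that: the sum lay that near in eight of ten or more of the steps counted. This step's own two misses: 0.3 kcal/mol with nothing added, 0.1 kcal/mol with the median added (10.3 kcal/mol against 10.4 kcal/mol); the second is within the allowance. This step belongs to the 143 steps counted.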